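Seeing `C[N:8]([Cl:6])[B-:3]1([CH:1]2CC2)OCCO1>>C[N:8]([B:3]1OCCO1)[CH:1]1CC1.[Cl-:6]`, the forecaster thought that the negatively charged boron B3 would push C1 onto N8 and drive chloride off.

The step drawn here, read from left to right, is a shift of carbon from boron to nitrogen with loss of chloride.

Reading the drawing before anything else: B3 carries the formal negative charge and four bonds, to C1, to N8 and to two oxygens. The drawing holds two rings, a five-membered one with two oxygens and a three-membered one made of carbons. C1 is a member of the three-membered ring. N8 bears a methyl group and Cl6. C1-N8 forms, while C1-B3 and N8-Cl6 break. On the right, B3 is bonded to N8 and to two oxygens and carries no formal charge, and chloride stands alone as an anion.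

The forecaster reasoned that chloride on N8 should be a good leaving group. The forecaster expected a markedly downhill step, since B3 would end as a neutral trigonal boron conjugated to the amine. The forecaster concluded that the transition state should come early because the step would be strongly exothermic and the leaving group good. N8-Cl6 should then be stretched only moderately, and the forecaster pictured the new C1-N8 bond as still long. Some energy would be needed to bend C1 toward N8 and to begin detaching chloride, but the forecaster judged the push from the borate anion to be strong. The forecaster reasoned from that cost and that push to a figure for the barrier.

Now the calculation. The optimised saddle point has a single imaginary frequency of 340i cm-1. The path runs in one stage. Inside that mode, of the stretching of the three forming and breaking bonds in the imaginary mode, N8-Cl6 makes up 53%, and of the stretching of the three forming and breaking bonds in the imaginary mode, C1-N8 makes up 37%.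

Take the bond to chlorine. The reactant has an N8-Cl6 distance of 1.83 Å at the reactant end of the path, and the saddle point has an N8-Cl6 distance of 2.41 Å at the transition state. The forecast of 2.15 Å for N8-Cl6 turned out 0.26 Å too short.

Now the bond to nitrogen from carbon. The product has a C1-N8 distance of 1.44 Å at the product end of the path, and the saddle point has a C1-N8 distance of 2.24 Å at the transition state. The forecast of 2.15 Å for C1-N8 turned out 0.09 Å too short, which counts as a hit.

The third bond is the one from carbon to boron. Here the reactant shows a C1-B3 distance of 1.63 Å at the reactant end of the path, and the saddle point shows a C1-B3 distance of 1.74 Å at the transition state.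

Lengths alone leave open how far each bond has come, so bond orders are next. One convention for these notes: the bond orders are of Wiberg's kind, in the IAO basis and the charges are IAO charges, at B3LYP-D3(BJ)/ma-def2-SVP (with p functions on hydrogen). The saddle point carries a C1-N8 bond order of 0.25 at the transition state, a C1-B3 bond order of 0.63 and an N8-Cl6 bond order of 0.37. The link between boron and nitrogen stands at an N8-B3 bond order of 0.98. In terms of progress, N8-Cl6 has made 59% of its change in bond order. For the bond to nitrogen from carbon, C1-N8 has made 24% of its change in bond order. On the boron side, C1-B3 has made 28% of its change in bond order. On average the three forming and breaking bonds stand at 37% of their change in bond order. The blind forecast that the transition state would be early holds: the saddle point is early.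

Charges, each atom at both points: the reactant has a charge of -0.14 e on Cl6 at the reactant end of the path, and the saddle point has a charge of -0.66 e on Cl6 at the transition state. For the nitrogen, the reactant has a charge of -0.35 e on N8 at the reactant end of the path, and the saddle point has a charge of -0.21 e on N8 at the transition state.

Energies come at the end of these notes. Unless something else is named, barriers are counted from the minimum at the reactant end of the path and given in free energy (low modes after Grimme, 1 atm), in a conductor-like polarizable continuum model of tetrahydrofuran, at ωB97M-V/def2-TZVP//B3LYP-D3(BJ)/ma-def2-SVP (with p functions on hydrogen); the geometries were optimised in that medium too. Across the whole step the calculation has a reaction energy of -67.0 kcal/mol in free energy (low modes after Grimme, 1 atm) between the minima at the two ends of the path at ωB97M-V/def2-TZVP//B3LYP-D3(BJ)/ma-def2-SVP (with p functions on hydrogen) in a conductor-like polarizable continuum model of tetrahydrofuran. On the effect of the continuum, going from the gas phase to a conductor-like polarizable continuum model of tetrahydrofuran at B3LYP-D3(BJ)/ma-def2-SVP (with p functions on hydrogen), both on the geometries optimised in a conductor-like polarizable continuum model of tetrahydrofuran, in electronic energy, lowers the barrier, counted from the reactant at its lowest located minimum, by 6.0 kcal/mol. Now the height of the climb: one set of structures, the saddle point and the minima on both sides as optimised at B3LYP-D3(BJ)/ma-def2-SVP (with p functions on hydrogen), gives a barrier in free energy (low modes after Grimme, 1 atm) above the minimum at the reactant end of the path in a conductor-like polarizable continuum model of tetrahydrofuran of 8.3 kcal/mol at B3LYP-D3(BJ)/ma-def2-SVP (with p functions on hydrogen), 11.3 kcal/mol at B3LYP-D3(BJ)/def2-TZVP, 15.1 kcal/mol at PBE0-D3(BJ)/def2-TZVP, 17.0 kcal/mol at ωB97X-D/def2-TZVP and 18.7 kcal/mol at ωB97M-V/def2-TZVP. The blind forecast of 14.0 kcal/mol for the barrier in free energy (low modes after Grimme, 1 atm) above the minimum at the reactant end of the path at ωB97M-V/def2-TZVP//B3LYP-D3(BJ)/ma-def2-SVP (with p functions on hydrogen) in a conductor-like polarizable continuum model of tetrahydrofuran turned out 4.7 kcal/mol too low.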